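`[CH:8]#[N+:3][O-:2].N#CC[N:4]=[CH2:9]>>N#CC[N:4]1[CH:8]=[N:3][O:2][CH2:9]1`

`C=C[C:8]#[N+:3][O-:2].N#CC[N:4]=[CH2:9]>>C=C[C:8]1=[N:3][O:2][CH2:9][N:4]1CC#N`

The two reactions drawn here belong to one class: read from left to right, each is a 1,3-dipolar cycloaddition of a nitrile oxide to an imine.

In the hydrogen member and the vinyl member alike, the imine is the same molecule: N4 is double-bonded to the methylene carbon C9 and carries a cyanomethyl group, whose cyano end stands apart from the reacting atoms. The other partner in each is a nitrile oxide with the chain C8, N3, O2, in which C8 is triple-bonded to N3, N3 bears a formal positive charge, and O2 is singly bonded to N3 and bears a formal negative charge. Two bonds form in both reactions: C8-N4 and O2-C9. C8-N3 drops to a double bond and N4-C9 drops to a single bond, and no bond is drawn as breaking completely. The one group that is changed stands on C8: the hydrogen member has a hydrogen atom there, and the vinyl member has a vinyl group. That group is therefore attached directly to an atom that gains a bond. The product of each member is a five-membered ring running through N4, C8, N3, O2 and C9, with the cyanomethyl group still on N4 and the member's own group still on C8.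

Both levels are asked on one set of geometries, optimised at B3LYP-D3(BJ)/def2-SVP; no lower barrier is named where the two lie within 1.0 kcal/mol; both members' barriers are counted from the separated molecules; every barrier below is an electronic energy in the gas phase.

At B3LYP-D3(BJ)/def2-SVP the barrier is 8.4 kcal/mol for the hydrogen member and 6.7 kcal/mol for the vinyl member: the vinyl member has the lower one, by 1.7 kcal/mol.

The hydrogen member comes to a barrier of 12.2 kcal/mol at ωB97M-V/def2-TZVP, the vinyl member to one of 11.4 kcal/mol: the two lie 0.8 kcal/mol apart, too close to call.

With the change of level the hydrogen member's barrier moves by +3.8 kcal/mol and the vinyl member's by +4.7 kcal/mol; the gap between the two, counted as the vinyl member's barrier less the hydrogen member's, changes from -1.7 kcal/mol to -0.8 kcal/mol, by 0.9 kcal/mol.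

Taking the counted pairs of the class together, 70 pairs of 61 reactions, the same change of level moves a barrier by 4.0 kcal/mol in the median and a pair's gap by 0.6 kcal/mol, sizes without sign; eight of ten gaps move by 1.0 kcal/mol or less; the order that is called at B3LYP-D3(BJ)/def2-SVP, in 59 pairs, stands at ωB97M-V/def2-TZVP in 45, is turned round in 1 and is too close to call in 13; the count holds this pair too.

Where a further pair of the class comes in, the gap at ωB97M-V/def2-TZVP is usually found within 1.0 kcal/mol of the gap at B3LYP-D3(BJ)/def2-SVP; a single barrier is another matter: its median move, 4.0 kcal/mol, is at least twice the gap's, 0.6 kcal/mol; how true either level is lies outside these numbers.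

Worked on this pair: a move of 0.9 kcal/mol, within the 1.0 kcal/mol that eight of ten keep; the pair's order, called at B3LYP-D3(BJ)/def2-SVP, comes too close to call at ωB97M-V/def2-TZVP.

How often such an estimate holds was counted on some computed cases of the class; for further cases it may hold less often.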